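`COc1ccc([C:3](=[CH2:9])[CH2:5][O:7][C:1](SC)=[S:2])cc1>>COc1ccc([C:3]([CH2:9][S:2][C:1](SC)=[O:7])=[CH2:5])cc1`

`COC[C:3](=[CH2:9])[CH2:5][O:7][C:1](SC)=[S:2]>>COC[C:3]([CH2:9][S:2][C:1](SC)=[O:7])=[CH2:5]`

Read from left to right, both reactions drawn here are of one class: each is a [3,3] rearrangement of an O-allylic thiono compound to the S-allylic thiolo compound, drawn as one step.

One group separates the two structures, and it stands on C3: the 4-methoxyphenyl member has there a benzene ring, joined through one ring carbon and bearing a methoxy group at the opposite ring position, and the methoxymethyl member has a methylene carrying a methoxy group. Everything else in the two reactants is the same. C3 is doubly bonded to the methylene end C9 and singly bonded to C5, a methylene that is also bonded to O7. O7 links C5 to C1, the thiocarbonyl carbon, which holds S2 by a double bond and also carries a methylthio group. The atoms S2, C1, O7, C5, C3 and C9 thus form an open chain. In both reactions the new bond S2-C9 forms between the ends of that chain and O7-C5 breaks. C1-O7 rises to a double bond and S2-C1 drops to a single bond; C5-C3 rises to a double bond and C3-C9 drops to a single bond. The changed group stays on C3, which is next to both C5 and C9, the carbons that lose and gain a bond. Each product has a carbonyl at C1, with O7 as its oxygen, and S2 links C1 to C9; C5 is the methylene end of the carbon-carbon double bond at C3, and the methylthio group stays on C1.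

Each structure is the one optimised at B3LYP-D3(BJ)/def2-SVP, whatever the level of its energy; the zero of both barriers is the reactant at its lowest located minimum; the kind of energy and the medium stay the same throughout: electronic energy, in the gas phase; at 1.0 kcal/mol or less a gap counts as too close to call.

The barriers at M06-2X/def2-TZVP are 31.0 kcal/mol for the 4-methoxyphenyl member and 32.5 kcal/mol for the methoxymethyl member: the 4-methoxyphenyl member has the lower barrier, by 1.5 kcal/mol.

For the 4-methoxyphenyl member the barrier at ωB97M-V/def2-TZVP is 30.1 kcal/mol, for the methoxymethyl member it is 31.3 kcal/mol: the 4-methoxyphenyl member has the lower barrier, by 1.2 kcal/mol.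

The barriers move by -0.9 kcal/mol for the 4-methoxyphenyl member and by -1.2 kcal/mol for the methoxymethyl member between M06-2X/def2-TZVP and ωB97M-V/def2-TZVP; with its sign, as the methoxymethyl member's barrier less the 4-methoxyphenyl member's, the gap reads +1.5 kcal/mol and then +1.2 kcal/mol: a move of 0.3 kcal/mol.

Among 143 counted pairs that 121 reactions of the class form, a gap moves by 0.2 kcal/mol in the median where a barrier moves by 1.2 kcal/mol (sizes alone), and by 0.4 kcal/mol or less in eight pairs of ten; where the gap is called at M06-2X/def2-TZVP, in 80 pairs, the order holds at ωB97M-V/def2-TZVP in 73, turns in none and is too close to call in 7; this pair is one of those counted.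

As for a further pair of this class, carry the gap over from M06-2X/def2-TZVP to ωB97M-V/def2-TZVP unchanged and allow 0.4 kcal/mol, which covers eight cases of ten; against a gap's 0.2 kcal/mol, a barrier's own median move is 1.2 kcal/mol: twice as much or more; how true either level is lies outside these numbers.

This pair's gap moves by 0.3 kcal/mol, within the allowance of 0.4 kcal/mol; and the order stands: the lower barrier is the 4-methoxyphenyl member's at M06-2X/def2-TZVP and at ωB97M-V/def2-TZVP.

How often such an estimate holds was counted on some computed cases of the class; for further cases it may hold less often.

The members are compared by their boat transition states, and the chair ones are left out.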